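The forecaster had only the structures, the bonds that change, the level, the medium and the question; it saw no number of the calculation. The step before it was `CO/[CH:5]=[CH:1]/[CH2:3][S:8][C:2]#[N:6]>>CO[C@H:5]([CH:1]=[CH2:3])[N:6]=[C:2]=[S:8]`. As drawn, from left to right, this step is a [3,3]-sigmatropic rearrangement of an allylic cyanate or thiocyanate to an isocyanate or isothiocyanate. In the reactant, C5 carries the methoxy group and is double-bonded to C1, C3 links C1 to S8, and S8 bears the cyano group made up of C2 and N6. As drawn, N6-C5 forms and S8-C3 breaks, while C3-C1 and C2-S8 rise to double bonds, C1-C5 drops to a single bond and N6-C2 drops from a triple to a double bond. The reacting atoms form a ring of six atoms at the transition state.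

The forecaster thought that no ionization would be required but that the transition state would carry considerable charge separation. The forecaster pictured the allylic fragment as partly cationic and the thiocyanate fragment as partly anionic. The forecaster judged thiocyanate to be an excellent leaving group and the sulfur-carbon bond to be weak. The forecaster argued that an oxygen lone pair of the methoxy group would stabilise positive charge at C5 where the new bond forms. It reasoned that this would lower the barrier relative to the parent allyl thiocyanate and would make the transition state looser. It reasoned that the allylic fragment could then tolerate a long breaking bond and that the incoming nitrogen could still be distant at that point. The forecaster reasoned that the nitrogen would have to bend only slightly in its linear unit and that the bond to C5 would form at a long distance. The forecaster guessed one value for the barrier and one for each of the two distances. The forecaster concluded that both partial bonds would stay stretched and that the transition state would be central.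

For the energies, unless the sentence names something else, read every energy as electronic energy with zero-point energy at ωB97M-V/def2-TZVP on geometries from B3LYP-D3(BJ)/def2-SVP in the gas phase and every barrier as measured from the reactant at its lowest located minimum. With the saddle point and the minima on both sides kept as optimised at B3LYP-D3(BJ)/def2-SVP, the barrier in electronic energy with zero-point energy above the reactant at its lowest located minimum in the gas phase comes to 10.7 kcal/mol at B3LYP-D3(BJ)/def2-SVP, 11.4 kcal/mol at B3LYP/6-31G(d), 17.4 kcal/mol at M06-2X/6-311+G(d,p), 18.3 kcal/mol at M06-2X/def2-TZVP and 18.5 kcal/mol at ωB97M-V/def2-TZVP. The blind forecast of 21.0 kcal/mol for the barrier in electronic energy with zero-point energy above the reactant at its lowest located minimum at ωB97M-V/def2-TZVP//B3LYP-D3(BJ)/def2-SVP in the gas phase was 2.5 kcal/mol too high. The overall balance of the step is a reaction energy that comes to -1.1 kcal/mol between the reactant and the product, each at its lowest located minimum, in electronic energy with zero-point energy at ωB97M-V/def2-TZVP//B3LYP-D3(BJ)/def2-SVP in the gas phase.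

Now the geometry. On the side of the new bond, the optimised structures have N6-C5 at 1.46 Å at the product end of the path, set against N6-C5 at 2.21 Å at the transition state. The forecast of 2.40 Å for N6-C5 was 0.19 Å too long. The path opens with S8-C3 at 1.90 Å at the reactant end of the path and passes through the saddle point with S8-C3 at 2.83 Å at the transition state. The forecast of 2.60 Å for S8-C3 was 0.23 Å too short.

The distribution of electrons comes next: the charges are IAO charges and the bond orders are of Wiberg's kind, in the IAO basis, at B3LYP-D3(BJ)/def2-SVP. The calculation assigns a bond order of 0.25 for N6-C5 at the transition state and a bond order of 0.20 for S8-C3. On the allyl side stand a bond order of 1.67 for C3-C1 and a bond order of 1.27 for C1-C5. On the thiocyanate side stand a bond order of 1.53 for C2-S8 and a bond order of 2.40 for N6-C2. Sulfur starts with a charge of 0.20 e on S8 at the reactant end of the path and holds a charge of -0.09 e on S8 at the transition state. Nitrogen starts with a charge of -0.25 e on N6 at the reactant end of the path and holds a charge of -0.38 e on N6 at the transition state. The carbon bearing the methoxy group has a charge of 0.09 e on C5 at the reactant end of the path and a charge of 0.21 e on C5 at the transition state. The methylene end has a charge of -0.28 e on C3 at the reactant end of the path and a charge of -0.21 e on C3 at the transition state.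

How far have the two bonds come? N6-C5 has made 26% of its change in bond order, and S8-C3 has made 78% of its change in bond order. At the transition state, S8-C3 is further along than N6-C5. On average the two forming and breaking bonds stand at 52% of their change in bond order at the transition state. The blind forecast that the transition state would be central holds: the saddle point is central.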